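In `O=[C:3]1[CH2:8][C@@H:6](c2cccc(F)c2)[CH2:7]1>>O=[C:3]=[CH2:8].Fc1cccc([CH:6]=[CH2:7])c1`, the carbonyl oxygen sits on C3, the meta-fluorophenyl group and one hydrogen sit on C6, and C7 and C8 are methylene carbons, each bonded to both C3 and C6. The step drawn here, read from left to right, is a [2+2] cycloreversion of a cyclobutanone to a ketene and an alkene. The reactant `O=[C:3]1[CH2:8][CH:6](c2cccc(F)c2)[CH2:7]1` is a single molecule, a cyclic ketone with a four-membered ring made of carbon atoms alone. The product side holds two separate molecules: the ketene `[CH2:8]=[C:3]=O`, which contains C3, C8 and the oxygen, and the alkene `[CH2:7]=[CH:6]c1cccc(F)c1`, which contains C6, C7 and the aryl ring. Two bonds of the ring are gone on that side, C8-C6 and C7-C3. No atoms are joined on the product side that were apart in the reactant. C8-C3 rises to a double bond, and C6-C7 rises to a double bond. C3 now carries two double bonds, one to oxygen and one to C8, and no hydrogen. C8 and C7 stand as the terminal ends of the ketene and the alkene respectively. Both levels are run on one set of geometries, from B3LYP-D3(BJ)/def2-SVP; electronic energies in the gas phase are used throughout; a reaction energy is the difference between the separate, relaxed molecules of the two sides. This step's reaction energy reads 23.7 kcal/mol at B3LYP-D3(BJ)/def2-SVP and 17.6 kcal/mol at B3LYP-D3(BJ)/def2-TZVP: the reaction energy shifts by -6.1 kcal/mol. Within the class, over 53 counted steps, shifts run from -7.3 kcal/mol to -6.1 kcal/mol in eight cases of ten, with a median of -6.6 kcal/mol; this step, one of those counted, lies at the upper end of that span. With a further step of this class in hand, take 6.6 kcal/mol off the value at B3LYP-D3(BJ)/def2-SVP, and the result estimates that step's reaction energy at B3LYP-D3(BJ)/def2-TZVP, give or take 0.7 kcal/mol, as far as that span reaches from the median; such a margin covers the move from one level to the other and says nothing of the error left at the second. Applied to this step, the rule turns 23.7 kcal/mol into 17.1 kcal/mol (less 6.6 kcal/mol), where B3LYP-D3(BJ)/def2-TZVP gives 17.6 kcal/mol, 0.5 kcal/mol away, inside the margin. This step's reaction energy is better taken from ωB97M-V/def2-TZVP, which on the same geometries gives +24.6 kcal/mol.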